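What has to be known before anything can be said about `C[Se@:2](=[O:9])[CH2:1]/[CH:3]=[CH:4]/c1cccnc1>>C[Se:2][O:9][C@H:4](c1cccnc1)[CH:3]=[CH2:1]`? The forecaster thought first of the large, soft selenium and its long, weak bond to carbon.

Which atoms change partners? That much the drawing settles. On the left, Se2 carries a methyl group, O9 and C1. C1 is joined to C3, and C3 is double-bonded to C4, which bears the pyridine ring. On the right, O9 stands between Se2 and C4, and C1 is a methylene end double-bonded to C3. So C4-O9 forms and C1-Se2 breaks; C3-C1 rises to a double bond, while C4-C3 and Se2-O9 each drop to a single bond. As drawn, from left to right, this step is a [2,3]-sigmatropic rearrangement of an allylic sulfoxide or selenoxide (the Mislow-Evans type).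

The forecaster pictured the reacting atoms as a ring of five atoms. The forecaster reasoned that the weak carbon-selenium bond should make the shift easy and that the barrier should be low. The forecaster reasoned that C4 should lose conjugation with the pyridine ring on becoming tetrahedral, and that this should push the barrier up only slightly. The forecaster argued that a strong carbon-oxygen bond replacing a weak carbon-selenium bond should take the step downhill. The forecaster concluded that a low barrier on a downhill path should mean an early transition state. C1-Se2 was expected to be stretched only moderately beyond its normal length. O9 should still stand well away from C4 and should already be within bonding reach.

Each of those claims can be tested, one at a time. How high is the climb? A barrier needs a reference before it means anything, and that comes first. The setting, unless another is named: electronic energy, ωB97X-D/def2-TZVP//B3LYP-D3(BJ)/def2-SVP, the gas phase, with a barrier measured from the reactant at its lowest located minimum. The calculation assigns the step a -8.9 kcal/mol reaction energy at ωB97X-D/def2-TZVP//B3LYP-D3(BJ)/def2-SVP in the gas phase, in electronic energy, between the reactant and the product, each at its lowest located minimum. The path between those two ends carries a 17.8 kcal/mol barrier at ωB97X-D/def2-TZVP//B3LYP-D3(BJ)/def2-SVP in the gas phase, in electronic energy, above the reactant at its lowest located minimum. The blind forecast of 13.0 kcal/mol for the barrier in electronic energy above the reactant at its lowest located minimum at ωB97X-D/def2-TZVP//B3LYP-D3(BJ)/def2-SVP in the gas phase came out 4.8 kcal/mol too low.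

What of the geometry? Take the bond that breaks. The optimised structures have C1-Se2 at 2.05 Å at the reactant end of the path and C1-Se2 at 2.60 Å at the transition state. The forecast of 2.40 Å for C1-Se2 came out 0.20 Å too short.

And the bond that closes? The optimised product has C4-O9 at 1.43 Å at the product end of the path, and the saddle region of the path has C4-O9 at 2.11 Å at the transition state. The forecast of 2.05 Å for C4-O9 came out 0.06 Å too short, which counts as a hit.

A length says where the atoms stand and leaves open how much bonding is there. The bond orders are of Wiberg's kind, in the IAO basis and the charges are IAO charges, at B3LYP-D3(BJ)/def2-SVP. The two bonds in question show a bond order of 0.35 for C1-Se2 at the transition state and a bond order of 0.32 for C4-O9. What of the other bonds of the ring? The calculation has a bond order of 1.50 for C3-C1, a bond order of 1.41 for C4-C3 and a bond order of 1.16 for Se2-O9.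

Where does the charge go? The selenium pair runs from Se2 with a charge of 1.07 e at the reactant end of the path to Se2 with a charge of 0.72 e at the transition state. The oxygen pair runs from O9 with a charge of -0.86 e at the reactant end of the path to O9 with a charge of -0.72 e at the transition state. The methylene carbon runs from C1 with a charge of -0.39 e at the reactant end of the path to C1 with a charge of -0.28 e at the transition state. The carbon bearing the pyridine ring runs from C4 with a charge of -0.12 e at the reactant end of the path to C4 with a charge of -0.03 e at the transition state.

How far has each bond come? C1-Se2 has made 55% of its change in bond order, and C4-O9 has made 31% of its change in bond order. At the transition state, C1-Se2 is further along than C4-O9. And the path as a whole? Along the path the bonds change in one stage.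

What remains is the position of the transition state on the path. The two forming and breaking bonds have made 43% of their change in bond order on average at the transition state. The blind forecast that the transition state would be early does not hold: the saddle point is central.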